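The groups on the reacting atoms can be read straight from the drawing: `C=C/[CH:9]=[N+:1](/C)[O-:4].c1coc([C:2]#[CH:5])c1>>C=C[C@H:9]1[N:1](C)[O:4][CH:5]=[C:2]1c1ccco1`. C9 carries a vinyl group and one hydrogen, N1 carries a methyl group and the formal positive charge, and O4 carries the formal negative charge. On the other partner, C2 holds a furan ring, and C5 is the open end of the triple bond, with one hydrogen.

As drawn, from left to right, this step is a 1,3-dipolar cycloaddition of a nitrone to an alkyne.

Two bonds form, C9-C2 and O4-C5, and they close a five-membered ring with the vinyl group on C9, the methyl group on N1 and the furan ring on C2. C9-N1 drops to a single bond, C2-C5 ends as a double bond, and the formal charges on N1 and O4 are gone. C5 keeps its hydrogen. At the saddle point the reacting atoms form a ring of five atoms.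

The saddle point and the minima on both sides were optimised at B3LYP-D3(BJ)/def2-SVP, and every other level here is a single point on those structures. Anyone planning to make this ring has two plain questions. How high is the barrier at the level of the geometry, and how far does that number differ at the other levels?

The setting, unless another is named: electronic energy, B3LYP-D3(BJ)/def2-SVP, the gas phase, with a barrier measured from the separated molecules. The calculation finds a barrier of 7.8 kcal/mol at B3LYP-D3(BJ)/def2-SVP in the gas phase, in electronic energy, above the separated molecules. For the step from start to finish, it has a reaction energy of -45.9 kcal/mol at B3LYP-D3(BJ)/def2-SVP in the gas phase, in electronic energy, between the separate, relaxed molecules of the two sides.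

Take the same structures to B3LYP-D3(BJ)/def2-TZVP. On those geometries the calculation yields a barrier of 13.1 kcal/mol at B3LYP-D3(BJ)/def2-TZVP//B3LYP-D3(BJ)/def2-SVP in the gas phase, in electronic energy, above the separated molecules. The step from start to finish comes out with a reaction energy of -38.4 kcal/mol at B3LYP-D3(BJ)/def2-TZVP//B3LYP-D3(BJ)/def2-SVP in the gas phase, in electronic energy, between the separate, relaxed molecules of the two sides. In electronic energy in the gas phase, the change from B3LYP-D3(BJ)/def2-SVP to B3LYP-D3(BJ)/def2-TZVP//B3LYP-D3(BJ)/def2-SVP raises the barrier, counted from the separated molecules, by 5.3 kcal/mol.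

Which numbers belong to M06-2X/6-31G(d)? Here the step has a barrier of 8.4 kcal/mol at M06-2X/6-31G(d)//B3LYP-D3(BJ)/def2-SVP in the gas phase, in electronic energy, above the separated molecules. Beside it stands a reaction energy of -52.6 kcal/mol at M06-2X/6-31G(d)//B3LYP-D3(BJ)/def2-SVP in the gas phase, in electronic energy, between the separate, relaxed molecules of the two sides. In electronic energy in the gas phase, the change from B3LYP-D3(BJ)/def2-SVP to M06-2X/6-31G(d)//B3LYP-D3(BJ)/def2-SVP moves the barrier, counted from the separated molecules, by 0.6 kcal/mol: the two values count as about the same.

And what of M06-2X/def2-TZVP? On the same geometries the step has a barrier of 13.4 kcal/mol at M06-2X/def2-TZVP//B3LYP-D3(BJ)/def2-SVP in the gas phase, in electronic energy, above the separated molecules. For the closed ring it has a reaction energy of -45.0 kcal/mol at M06-2X/def2-TZVP//B3LYP-D3(BJ)/def2-SVP in the gas phase, in electronic energy, between the separate, relaxed molecules of the two sides. In electronic energy in the gas phase, the change from B3LYP-D3(BJ)/def2-SVP to M06-2X/def2-TZVP//B3LYP-D3(BJ)/def2-SVP raises the barrier, counted from the separated molecules, by 5.6 kcal/mol.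

That leaves ωB97X-D/6-311+G(d,p). On the same geometries it yields a barrier of 13.6 kcal/mol at ωB97X-D/6-311+G(d,p)//B3LYP-D3(BJ)/def2-SVP in the gas phase, in electronic energy, above the separated molecules. The step from start to finish carries a reaction energy of -46.0 kcal/mol at ωB97X-D/6-311+G(d,p)//B3LYP-D3(BJ)/def2-SVP in the gas phase, in electronic energy, between the separate, relaxed molecules of the two sides. In electronic energy in the gas phase, the change from B3LYP-D3(BJ)/def2-SVP to ωB97X-D/6-311+G(d,p)//B3LYP-D3(BJ)/def2-SVP raises the barrier, counted from the separated molecules, by 5.8 kcal/mol.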